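On both sides of this step the same atoms stay bonded in the same order, and one drawing serves for start and end alike: `c1(C2CC2)c2ccc[cH:10][c:7]2[c:2]([cH:4]c1)-[n:9]1[c:6]([O:8]CC(=O)O)nc2[c:5]1[cH:3]cnc2`. The first partner is a five-membered ring holding two nitrogens, fused to a pyridine ring. The second is a naphthalene, attached through C2 to N9 of the first partner. The single bond N9-C2 is the only link between these two ring systems. A chain on O8 ends in a carboxylic acid, and a cyclopropyl group sits across the ring from C2 and rides along with it. H3 lies on the pyridine carbon bonded to C5, and H10 on the naphthalene carbon bonded to C7. The motion is a turn about the bond that joins two aromatic rings, through the flat form. The account below follows that turn through three points. Coordinates and energies were taken from a neural network potential, OrbMol v2. The surroundings of the axis come first. Of the four atoms beside the axis, C5 belongs to a fused ring, C6 bears an ether oxygen, C4 bears a hydrogen and C7 belongs to a fused ring. Going through the plane brings C6 past C4 and C5 past C7.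

The drawing leaves several questions open. How far from a common plane do the ring systems stand at the outset, and how far toward it do they come at the top? Does the angle at N9 open or close, and does the axis itself stretch? Which atoms come nearest each other along the two edges? What does the passage cost in energy, and do start and end differ?

The geometry answers first. The twist of one ring against the other is about 70° at the outset, 21° at the top and about 75° at the finish. At the top the torsion C6-N9-C2-C7 comes to 161°. The angle C6-N9-C2 is 127° at the outset, 122° at the top and 127° at the finish. At the outset N9-C2 is 1.43 Å, at the top 1.45 Å, at the finish 1.43 Å. Where C6 passes C4, the nearest approach is O8···H4 at 2.09 Å; where C5 passes C7, the nearest approach is H3···H10 at 1.70 Å. The potential was trained to match ωB97M-V/def2-TZVPD. The energies remain. Barriers count from the starting minimum, as gas-phase electronic energy. Between the two minima the path carries a barrier of 28.6 kcal/mol. The barrier belongs to a single starting conformer. End minus start is 0.1 kcal/mol, too little to call one the lower. This account covers a single sense of turning. The passage with C6 facing C7 was not computed.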